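Note to self on the loss of hydrogen from `[H]/N=N/C(=C)[NH:7][CH:9]=O`. Seeing the structures, the forecaster thought of a four-centre elimination from the formamide end of the molecule. The two hydrogens leave from neighbouring atoms, N7 and C9, so the reacting atoms N7, H7, H9 and C9 close a ring of four at the saddle point. The labelled reaction is `[H]/N=N/C(=C)[NH:7][CH:9]=O>>[H][H].[H]/N=N/C(=C)[N:7]=[C:9]=O`.

What the drawings alone say: N7-H7 breaks, C9-H9 breaks, H7-H9 forms, and N7-C9 rises to a double bond. The products are `[H][H]` and `[H]/N=N/C(=C)[N:7]=[C:9]=O`. The vinyl group with its diazene stays on N7 on both sides, and none of its bonds is among those that change.

The forecaster's reasoning on the barrier went like this. The forecaster reasoned that a tight ring of four would give poor orbital overlap for a paired removal of two hydrogens. It reasoned that the hydrogen on C9 would have to leave with hydridic character, and that the one on N7 would leave as a protic one. The forecaster expected a price for this beyond anything reachable at ordinary temperatures. The forecaster thought the vinyl diazene substituent should take something off the barrier by conjugation with N7, but it reasoned that the effect would stay small since the diazene is remote from the reacting bonds.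

On the geometry, the forecaster pictured C9-H9 as stretched but still holding. The forecaster expected H7-H9 to be already short, somewhat above its length in the hydrogen molecule. With the bonds pictured as partly made and partly undone, the forecaster judged that the transition state would be central.

Now the calculation, geometry before energies. The saddle point has H7-H9 at 0.99 Å and C9-H9 at 1.46 Å and N7-H7 at 1.39 Å at the transition state. A word on definitions for what comes next: bond orders are Wiberg bond orders in the IAO basis and charges are IAO charges, at B3LYP-D3(BJ)/def2-SVP on the data set's geometries. For the two breaking bonds the calculation gives a bond order of 0.39 for C9-H9 at the transition state and a bond order of 0.32 for N7-H7. The forming bond shows a bond order of 0.35 for H7-H9, and the bond in the backbone shows a bond order of 1.47 for N7-C9. On how far each bond has come: H7-H9 has made 35% of its change in bond order, C9-H9 has made 56% of its change in bond order, and N7-H7 has made 64% of its change in bond order. As an overall figure, on average the three forming and breaking bonds stand at 51% of their change in bond order. The charges on the two hydrogens are worth noting down: the calculation gives H9 with a charge of -0.06 e and H7 with a charge of 0.26 e. The two heavy atoms of the ring come out as C9 with a charge of 0.45 e and N7 with a charge of -0.39 e.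

Energies next, and the convention for them: barriers are counted from the reactant as the data set optimised it on its own; unless something else is named they are given in electronic energy, in the gas phase, at B3LYP-D3/TZVP. The energies are the RGD1 data set's own, at B3LYP-D3/TZVP; the set assigned the saddle point to this reaction with a trained classifier and reports no path followed from it at a DFT level; bond orders and charges are ours, at B3LYP-D3(BJ)/def2-SVP on the data set's geometries. For the forward step the calculation gives a barrier of 78.7 kcal/mol in electronic energy at B3LYP-D3/TZVP in the gas phase (above the reactant as the data set optimised it on its own). Between the two sides it gives a reaction energy of 19.4 kcal/mol in electronic energy at B3LYP-D3/TZVP in the gas phase (between the molecules of the two sides, each as the data set optimised it on its own). For the back reaction, hydrogen adding to the isocyanate, it gives a reverse barrier of 59.3 kcal/mol in electronic energy at B3LYP-D3/TZVP in the gas phase (above the separate products, each as the data set optimised it on its own).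

Verdicts, item by item. On the height of the barrier: the blind forecast of 75.0 kcal/mol for the barrier in electronic energy at B3LYP-D3/TZVP in the gas phase (above the reactant as the data set optimised it on its own) came out 3.7 kcal/mol too low. On the new bond between the hydrogens: the blind forecast of 1.00 Å for H7-H9 at the transition state came out 0.01 Å too long, which counts as a hit. On the bond from carbon to hydrogen: the forecast of 1.45 Å for C9-H9 came out 0.01 Å too short, which counts as a hit. On where the saddle point stands between the two sides: the blind forecast that the transition state would be central holds: the transition state is central.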